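`CC/[CH:7]=[N+:1](/C)[O-:6].C[C:3]([N+](=O)[O-])=[CH2:8]`

Two bonds must form, C7-C8 and O6-C3, in the reaction `CC/[CH:7]=[N+:1](/C)[O-:6].C[C:3]([N+](=O)[O-])=[CH2:8]>>CC[C@@H:7]1[N:1](C)[O:6][C@:3](C)([N+](=O)[O-])[CH2:8]1`. As drawn, from left to right, this step is a 1,3-dipolar cycloaddition of a nitrone to an alkene. The nitrone `CC/[CH:7]=[N+:1](/C)[O-:6]` has a double bond between C7 and N1, a formal positive charge on N1, and a formal negative charge on O6, which is joined to N1 alone. C7 bears an ethyl group and one hydrogen, and N1 bears a methyl group. The alkene `C[C:3]([N+](=O)[O-])=[CH2:8]` has its double bond between C3 and the methylene end C8, and C3 bears a methyl group and a nitro group. The product `CC[C@@H:7]1[N:1](C)[O:6][C@:3](C)([N+](=O)[O-])[CH2:8]1` is one molecule with a ring of five atoms, in the order C7, N1, O6, C3, C8. No bond breaks as drawn: C7-N1 drops to a single bond, and C8-C3 drops to a single bond. N1 and O6 carry no formal charge in the product. In the ring, C7 holds the ethyl group and its hydrogen, C3 holds the methyl and nitro groups, and C8 is a methylene group between them. C7 and C3 are both stereocentres.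
By reaction energy is meant the difference between the separate, relaxed molecules of the two sides; only the level of the energy changes: the geometries are those of B3LYP-D3(BJ)/def2-SVP; electronic energies in the gas phase are used throughout. The reaction energy of this step is -33.4 kcal/mol at M06-2X/def2-TZVP, -35.8 kcal/mol at ωB97M-V/def2-TZVP; that is a shift of -2.4 kcal/mol. Among the 482 steps counted for this class, the median shift is -1.6 kcal/mol, with eight of ten between -2.5 kcal/mol and -0.8 kcal/mol; among those counted, this step lies inside that span. For a further step in this class, the class's rule gives its reaction energy at ωB97M-V/def2-TZVP as the one at M06-2X/def2-TZVP less 1.6 kcal/mol; the margin is 0.9 kcal/mol, as far as that span reaches from the median; the margin is on the shift between the two levels alone, not on how accurate either level is. On this step: -33.4 kcal/mol less 1.6 kcal/mol gives -35.0 kcal/mol; the value computed at ωB97M-V/def2-TZVP is -35.8 kcal/mol, a gap of 0.8 kcal/mol, inside the margin.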